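Which groups sit on the reacting atoms of `FC(F)(F)C(F)(F)[C:3](/[CH:4]=[CH:5]/CCC[CH:9]=[CH2:6])=[CH2:7]>>FC(F)(F)C(F)(F)[C:3]1=[CH:4][C@H:5]2CCC[C@@H:9]2[CH2:6][CH2:7]1`? C3 carries the pentafluoroethyl group and no hydrogen. C7, joined to C3 by a double bond, is a methylene end. C4 and C5 each carry one hydrogen, and a double bond joins them. C5 also carries a chain of three methylene groups. That chain ends at C9, which carries one hydrogen and is doubly bonded to C6, the second methylene end.

What do these atoms make up? C7, C3, C4 and C5 form a diene: two double bonds joined by the single bond C4-C3. C9 and C6 form an alkene, and it belongs to the same molecule. The tether of three methylene groups links C5 to C9, so one end of the diene is already tied to one end of the alkene.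

Which bonds must form? The tied ends are C5 and C9, and the open ends are C7 and C6. C5-C9 forms, and C7-C6 forms in the same step. The reactant holds three double bonds, and the product holds one, between C3 and C4, where the reactant has a single bond.

What does the product look like? As drawn, it holds a six-membered ring fused to a five-membered ring. The ring with the double bond runs through C3, C4, C5, C9, C6 and C7 and back to C3. The other ring consists of C5, C9 and the three methylene groups of the tether, and both rings share C5-C9. The pentafluoroethyl group stays on C3, which is now a ring atom at the double bond. C5 and C9 are stereocentres in the product, and the transition state of this step has the trans shape.

How high is the barrier of this step?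

Each number in a solvent rests on single points at the gas-phase geometries, in electronic energy at B3LYP-D3(BJ)/def2-SVP, and is set against the gas phase; the barrier is counted from the minimum at the reactant end of the path; up to 0.5 kcal/mol counts as about the same. For this step the calculation finds a barrier of 17.3 kcal/mol in the gas phase.

In acetonitrile the conductor-like model lowers the barrier by 0.3 kcal/mol and SMD lowers it by 0.8 kcal/mol: the first counts as about the same as in the gas phase. In toluene the conductor-like model lowers the barrier by 0.1 kcal/mol and SMD lowers it by 0.5 kcal/mol: both count as about the same as in the gas phase. Between the two solvents in the conductor-like model the barrier differs by 0.2 kcal/mol, which counts as about the same.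

The charges are IAO charges. The labelled atoms are C7, C3, C4 and C5 of the diene and C9 and C6 of the alkene; at them C5-C9 and C7-C6 form, C4-C3 rises to a double bond, and C5-C4, C3-C7 and C9-C6 each drop to a single bond. At the transition state the labelled atoms bear about as much charge, signs aside, as at the reactant end of the path. Take 100 steps computed alike whose labelled atoms bear about as much charge, signs aside, at the transition state: acetonitrile in the conductor-like model lowers the barrier in 48 of them, leaves it about the same in 35 and raises it in 17; this step is among the 35 with about the same barrier; in SMD acetonitrile lowers this step's barrier.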